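As drawn, the 2-furyl member is `c1coc(/[CH:2]=[CH:1]/[CH:8]=[CH2:5])c1.FC(F)[CH:9]=[O:7]>>FC(F)[C@H:9]1[C@H:2](c2ccco2)[CH:1]=[CH:8][CH2:5][O:7]1`, and the methoxymethyl member is `COC/[CH:2]=[CH:1]/[CH:8]=[CH2:5].FC(F)[CH:9]=[O:7]>>COC[C@H:2]1[CH:1]=[CH:8][CH2:5][O:7][C@@H:9]1C(F)F`. Both dienes end in a methylene carbon, C5, and carry their substituent at the opposite terminus, C2. The aldehyde `[O:7]=[CH:9]C(F)F` is common to the pair, and its carbonyl carbon C9 bears a difluoromethyl group. In the drawn products, C2-C9 and C5-O7 form, and a ring closes through C2, C1, C8, C5, O7 and C9. C1-C8 rises to a double bond, while C2-C1, C8-C5 and C9-O7 each drop to a single bond. The group that varies stands directly on a reacting atom: C2 gains a bond to C9. In the 2-furyl member, that group is a ring attached through the carbon next to its oxygen; in the methoxymethyl member, it is a methylene carbon carrying a methoxy group.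

The forecaster reasoned that the difluoromethyl group would make the aldehyde strongly electron-poor. It expected the conjugated 2-furyl ring to raise the diene's highest occupied orbital and narrow the gap to the aldehyde's empty orbital. The methoxymethyl group should give only weak donation and do little to activate the diene. The forecaster concluded that the 2-furyl member would have the lower barrier and that the gap would come mainly from conjugative donation by the ring.

What follows is electronic energy at ωB97M-V/def2-TZVP on geometries from B3LYP-D3(BJ)/def2-SVP in the gas phase, with each barrier counted from the separated molecules, wherever nothing else is named. The blind forecast that the 2-furyl member would have the lower barrier does not hold: the barrier in electronic energy above the separated molecules at ωB97M-V/def2-TZVP//B3LYP-D3(BJ)/def2-SVP in the gas phase for the methoxymethyl member, 20.7 kcal/mol, is lower than that for the 2-furyl member, 22.9 kcal/mol. As for the size, the blind forecast of 2.5 kcal/mol for the gap by which the 2-furyl member would lie below the other, both barriers taken in electronic energy above the separated molecules at ωB97M-V/def2-TZVP//B3LYP-D3(BJ)/def2-SVP in the gas phase, came out 4.7 kcal/mol too large. Read from one member to the other, the barrier in electronic energy above the separated molecules at ωB97M-V/def2-TZVP//B3LYP-D3(BJ)/def2-SVP in the gas phase of the methoxymethyl member lies 2.2 kcal/mol below that of the 2-furyl member.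

The transition state of each member is exo, taken on the difluoromethyl group, with a ring of six reacting atoms. The bond orders are of Wiberg's kind, in the IAO basis, at B3LYP-D3(BJ)/def2-SVP. The group sits on C2. The bond to look at next is C2-C9, and with it the mean progress of the two forming bonds. The two members are about the same in the mean share of their change in bond order that the two forming bonds have made and the share of its change in bond order that C2-C9 has made, all at the transition state.

At the other terminus of the diene, the question concerns C5-O7. The share of its change in bond order that C5-O7 has made at the transition state of the methoxymethyl member, 36%, is smaller than that at the transition state of the 2-furyl member, 42%. At the transition state of the 2-furyl member, C5-O7 and C2-C9 are about equally far along. How evenly do the two forming bonds change? The synchronicity at the transition state of the methoxymethyl member, 0.90, is smaller than that at the transition state of the 2-furyl member, 0.99.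

The step ends in the ring `FC(F)[C@@H]1OCC=C[C@H]1c1ccco1` for the 2-furyl member and in `COC[C@H]1C=CCO[C@@H]1C(F)F` for the methoxymethyl member. The reaction energy in electronic energy between the separate, relaxed molecules of the two sides at ωB97M-V/def2-TZVP//B3LYP-D3(BJ)/def2-SVP in the gas phase for the methoxymethyl member, -33.0 kcal/mol, is lower than that for the 2-furyl member, -27.7 kcal/mol. A second pair of barriers stands beside the first: the barrier in electronic energy above the separated molecules at B3LYP-D3(BJ)/def2-SVP in the gas phase for the methoxymethyl member, 12.4 kcal/mol, is lower than that for the 2-furyl member, 16.0 kcal/mol.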